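Here is the step on our board: `C=CC[N+:2](=[CH2:9])[O-:3].CCO[C:4](C)=[CH2:6]>>C=CC[N:2]1[CH2:9][CH2:6][C@@:4](C)(OCC)[O:3]1`. The forecaster thought at once of the ethoxy group on C4, which should push electron density into the double bond and gather it on C6. It reasoned that C6 should be strongly nucleophilic and that C4 should be the site able to carry positive charge.

As drawn, from left to right, this step is a 1,3-dipolar cycloaddition of a nitrone to an alkene. Partner A is `C=CC[N+:2](=[CH2:9])[O-:3]`, which bears N2, O3 and C9, and partner B is `[CH2:6]=[C:4](C)OCC`, which bears C4 and C6.

Let us read the drawing together. In partner A, N2 carries the allyl group and a formal positive charge, O3 carries a formal negative charge, and C9 is a methylene end double-bonded to N2. In partner B, C4 bears the methyl group and the ethoxy group, and C6 is the methylene end of the double bond to C4. Two bonds form, C9-C6 and O3-C4. C9-N2 and C6-C4 each drop to a single bond. The product, `C=CC[N:2]1[CH2:9][CH2:6][C@@:4](C)(OCC)[O:3]1`, has a five-membered ring that runs through N2, C9, C6, C4 and O3.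

Back to the forecaster's line of thought. The forecaster pictured C9 as the electrophilic end of the dipole and O3 as its nucleophilic end. It reasoned that C6 should reach toward C9 and that O3 should reach toward C4. It argued that the carbon-carbon interaction should be the dominant one, so C9-C6 should be appreciably shorter than O3-C4 at the transition state. It assumed that the methyl and ethoxy groups on C4 and a weaker oxygen-carbon overlap would stretch O3-C4 further. On the energy, the forecaster reasoned that partner B should react readily with partner A and that the allyl group should neither conjugate with the dipole nor hinder it. It concluded that the climb from the complex should be easy. The forecaster also concluded that both new bonds should still be long at the transition state and that this point should lie early on the path.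

Now we turn to the calculation, and we take the path as a whole. The path runs in one stage, and the transition state has a single imaginary frequency of 393i cm-1.

We can go through the two new bonds one at a time. The optimised structure has a C9-C6 distance of 2.15 Å at the transition state, set against a C9-C6 distance of 1.54 Å at the product end of the path. The blind forecast of 2.16 Å for C9-C6 at the transition state was 0.01 Å too long, which counts as a hit.

Then we go to the oxygen end of the ring. Here we find an O3-C4 distance of 2.30 Å, set against an O3-C4 distance of 1.44 Å at the product end of the path. The blind forecast of 2.55 Å for O3-C4 at the transition state was 0.25 Å too long.

We can also watch the motion across the top of the pass. C9-C6 makes up 70% of the stretching of the two forming bonds in the imaginary mode, and O3-C4 makes up 30% of the stretching of the two forming bonds in the imaginary mode.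

How high is that pass? Energies are given in electronic energy at M06-2X/def2-TZVP//B3LYP-D3(BJ)/def2-SVP in the gas phase and a barrier is counted from the complex of the two partners, unless something else is named. The calculation arrives at a barrier that comes to 16.9 kcal/mol above the complex of the two partners, in electronic energy at M06-2X/def2-TZVP//B3LYP-D3(BJ)/def2-SVP in the gas phase. The blind forecast of 13.5 kcal/mol for the barrier in electronic energy above the complex of the two partners at M06-2X/def2-TZVP//B3LYP-D3(BJ)/def2-SVP in the gas phase was 3.4 kcal/mol too low.

On the far side of the pass comes a reaction energy that comes to -33.8 kcal/mol between the minima at the two ends of the path, in electronic energy at M06-2X/def2-TZVP//B3LYP-D3(BJ)/def2-SVP in the gas phase.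

That leaves the look of the transition state, and for that we need the electrons. By bond order is meant the Wiberg bond order in the IAO basis, by charge the IAO charge, at B3LYP-D3(BJ)/def2-SVP. We read C9-C6 with a bond order of 0.40 at the transition state and O3-C4 with a bond order of 0.24. The bonds of the two partners stand at C9-N2 with a bond order of 1.38, C6-C4 with a bond order of 1.47 and N2-O3 with a bond order of 1.18. Between the partners, partner A has taken up 0.08 e of charge at the transition state, and partner B has given up 0.08 e of charge at the transition state.

How far along are the new bonds, then? C9-C6 has made 41% of its change in bond order at the transition state, and O3-C4 has made 26% of its change in bond order. The two forming bonds have made 33% of their change in bond order on average. The blind forecast that the transition state would be early holds: this is an early transition state.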